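The forecaster could see the structures of this step and the bonds that change, and it could see no number from the calculation. The step as drawn is `C/[N+:6]([CH2-:7])=[CH:3]/C.C[C:5](C)=[CH:2]CC#N>>C[N:6]1[CH2:7][C@@H:2](CC#N)[C:5](C)(C)[C@H:3]1C`.

As drawn, from left to right, this step is a 1,3-dipolar cycloaddition of an azomethine ylide to an alkene.

Partner A is `[CH2-:7]/[N+:6](C)=[CH:3]\C`, which bears C3, N6 and C7, and partner B is `C[C:5](C)=[CH:2]CC#N`, which bears C2 and C5.

What do the drawn structures hold? In partner A, N6 carries a methyl group and a formal positive charge, C7 is a methylene end with a formal negative charge, and C3 carries a methyl group. In partner B, C5 carries two methyl groups and C2 carries a cyanomethyl group. The new bonds are C3-C5 and C7-C2, and they close a five-membered ring that holds N6. The drawn double bonds C3-N6 and C5-C2 each drop to a single bond.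

How high should the barrier be? The forecaster reasoned that partner A, with only alkyl groups on it, was a high-lying and very reactive dipole. It judged that partner B was not electronically activated and lacked a good acceptor. The two methyl groups on C5 and the missing acceptor should lift the barrier above that of the same dipole with an activated partner. The reactivity of the dipole should still hold the barrier in check.

How long should the two new bonds be at the transition state? The forecaster judged the pairing of C3 with C5 to be the harder one, since C3 bore a methyl group and C5 would become quaternary. The approach of the unsubstituted methylene end C7 to C2 was thought to be open. It expected C7-C2 to be clearly the shorter of the two, and it expected C3-C5 to trail at a considerably greater length.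

Where on the path should the transition state stand? The forecaster argued that making two single bonds from a double bond and a delocalized ylide would release a great deal of energy. It concluded that the transition state should come early, with both new bonds still long compared with their final lengths.

What does the climb cost? For the energies that follow, unless the sentence names something else, read every energy as electronic energy at ωB97M-V/def2-TZVP on geometries from B3LYP-D3(BJ)/def2-SVP in the gas phase and every barrier as measured from the separated molecules. Across the whole step the calculation has a reaction energy of -70.8 kcal/mol between the separate, relaxed molecules of the two sides, in electronic energy at ωB97M-V/def2-TZVP//B3LYP-D3(BJ)/def2-SVP in the gas phase. A first value for the climb is a barrier of 4.6 kcal/mol above the separated molecules, in electronic energy at B3LYP-D3(BJ)/def2-TZVP//B3LYP-D3(BJ)/def2-SVP in the gas phase. The second value is a barrier of 4.4 kcal/mol above the separated molecules, in electronic energy at ωB97M-V/def2-TZVP//B3LYP-D3(BJ)/def2-SVP in the gas phase. The blind forecast of 14.0 kcal/mol for the barrier in electronic energy above the separated molecules at ωB97M-V/def2-TZVP//B3LYP-D3(BJ)/def2-SVP in the gas phase was 9.6 kcal/mol too high.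

How do the two partners share electrons on the way up? Between their frontier orbitals, the gap from the HOMO of partner A to the LUMO of partner B at B3LYP-D3(BJ)/def2-SVP, 3.9 eV, is smaller than the gap from the HOMO of partner B to the LUMO of partner A at B3LYP-D3(BJ)/def2-SVP, 7.3 eV. For the charges and bond orders from here on, the bond orders are of Wiberg's kind, in the IAO basis and the charges are IAO charges, at B3LYP-D3(BJ)/def2-SVP. Partner A has given up 0.17 e of charge at the transition state, and partner B has taken up 0.17 e of charge at the transition state.

How long are the new bonds at the saddle point? The optimised structure has a C3-C5 distance of 2.47 Å at the transition state. The forecast of 2.55 Å for C3-C5 was 0.08 Å too long, which counts as a hit. The other new bond comes out as a C7-C2 distance of 2.47 Å. The forecast of 2.20 Å for C7-C2 was 0.27 Å too short. Once the ring is closed, the structure has a C3-C5 distance of 1.58 Å at the product end of the path and a C7-C2 distance of 1.55 Å.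

How far has the bonding changed at the saddle point? The two new bonds show a bond order of 0.26 for C3-C5 at the transition state and a bond order of 0.27 for C7-C2. Alongside them stand a bond order of 1.31 for C3-N6, a bond order of 1.57 for C5-C2 and a bond order of 1.31 for C7-N6. At the transition state, C7-C2 and C3-C5 are about equally far along, with a synchronicity of 0.99 at the transition state. The path has a single stage, and along the path C7-C2 and C3-C5 change together. On average the two forming bonds stand at 27% of their change in bond order at the transition state. The blind forecast that the transition state would be early holds: the transition state is early.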